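In the step `CO[C:8]([CH2:6][C@@H:2](C(F)(F)F)[CH:7]=[CH2:4])=[CH2:3]>>CO[C:8](=[CH2:6])[CH2:3][CH2:4]/[CH:7]=[CH:2]\C(F)(F)F`, a methoxy group sits on C8 and a trifluoromethyl group on C2, with C6 between them as a methylene link. Both C3 and C4 are methylene ends of double bonds. The new bond C4-C3 forms and C2-C6 breaks; C7-C2 and C6-C8 rise to double bonds, and C4-C7 and C8-C3 drop to single bonds. The methoxy group stays on C8, and the trifluoromethyl group stays on C2, which now lies in a double bond, cis to the chain. The step drawn here, read from left to right, is a Cope rearrangement. At the transition state the six reacting atoms form a ring, and its shape is a boat: they lie roughly as in the boat form of cyclohexane.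

From the structures one would expect the methoxy group on C8 to lower the barrier as a donor at the centre of one allyl fragment. The trifluoromethyl group on C2 should add a slight cost by being forced close to the other fragment. The forecaster judged the boat itself to be intrinsically costly through eclipsing and repulsion between C8 and C7. The forecaster concluded that the methoxy effect would outweigh the trifluoromethyl one. For the energy of the whole step, the forecaster reasoned that a terminal alkene becoming a more substituted internal one should release energy. The forecaster reasoned that the cis geometry would cost part of that gain. The forecaster thought that a trifluoromethyl group on an alkene carbon would add little stabilization. The forecaster concluded that the step would run downhill.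

How high the saddle point stands is a question for the calculation. What follows is electronic energy at ωB97M-V/def2-TZVP on geometries from B3LYP-D3(BJ)/def2-SVP in the gas phase, with each barrier counted from the reactant at its lowest located minimum, wherever nothing else is named. The climb to the boat comes out as a barrier of 48.2 kcal/mol at ωB97M-V/def2-TZVP//B3LYP-D3(BJ)/def2-SVP in the gas phase, in electronic energy, above the reactant at its lowest located minimum. The blind forecast of 36.0 kcal/mol for the barrier in electronic energy above the reactant at its lowest located minimum at ωB97M-V/def2-TZVP//B3LYP-D3(BJ)/def2-SVP in the gas phase came out 12.2 kcal/mol too low.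

The same geometries can be rescored with other methods. Side by side, the barrier in electronic energy above the reactant at its lowest located minimum in the gas phase, always with the saddle point and the minima on both sides as optimised at B3LYP-D3(BJ)/def2-SVP, comes to 41.1 kcal/mol at B3LYP-D3(BJ)/def2-SVP, 43.5 kcal/mol at B3LYP/6-31G(d), 41.0 kcal/mol at B3LYP-D3(BJ)/def2-TZVP, 46.1 kcal/mol at M06-2X/def2-TZVP and 48.2 kcal/mol at ωB97M-V/def2-TZVP. Three of these levels can be set against the level of the geometries. From B3LYP-D3(BJ)/def2-SVP to B3LYP/6-31G(d)//B3LYP-D3(BJ)/def2-SVP the barrier, counted from the reactant at its lowest located minimum, rises by 2.4 kcal/mol; both barriers are in electronic energy in the gas phase. Next, from B3LYP-D3(BJ)/def2-SVP to B3LYP-D3(BJ)/def2-TZVP//B3LYP-D3(BJ)/def2-SVP the barrier, counted from the reactant at its lowest located minimum, moves by 0.1 kcal/mol: the two values count as about the same; both barriers are in electronic energy in the gas phase. Then, from B3LYP-D3(BJ)/def2-SVP to M06-2X/def2-TZVP//B3LYP-D3(BJ)/def2-SVP the barrier, counted from the reactant at its lowest located minimum, rises by 5.0 kcal/mol; both barriers are in electronic energy in the gas phase.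

Where the step leads is the last question. The step shows a 5.0 kcal/mol reaction energy at B3LYP-D3(BJ)/def2-SVP in the gas phase, in electronic energy, between the minima at the two ends of the path. A further value is a 4.8 kcal/mol reaction energy at ωB97M-V/def2-TZVP//B3LYP-D3(BJ)/def2-SVP in the gas phase, in electronic energy, between the minima at the two ends of the path. Next comes a 3.2 kcal/mol reaction energy at ωB97M-V/def2-TZVP//B3LYP-D3(BJ)/def2-SVP in the gas phase, in electronic energy, between the reactant and the product, each at its lowest located minimum. As for the end of the path, the blind forecast of -5.0 kcal/mol for the reaction energy in electronic energy between the reactant and the product, each at its lowest located minimum at ωB97M-V/def2-TZVP//B3LYP-D3(BJ)/def2-SVP in the gas phase came out 8.2 kcal/mol too low.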